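Look at the reactant with me, `[H]/N=[C:8](/OC)[O:7][CH:4]=O`, and read off what is attached to what. C8 is the carbon of an imine: it is doubly bonded to a nitrogen that carries a hydrogen, it holds a methoxy group, and through O7 it is tied to a formyl group. C4 is that formyl carbon, with its own carbonyl oxygen and with H4 as its only hydrogen. So H4 and C8 are separated by just two atoms, C4 and O7.

What has to happen to reach `[H]/N=[CH:8]/OC` and `O=[C:4]=[O:7]`? Two bonds break and one forms. C4-H4 breaks and C8-O7 breaks, while C8-H4 forms. C4-O7 rises to a double bond, and with that the fragment of C4 and its two oxygens leaves as carbon dioxide. Which atoms take part at the saddle point? H4, C4, O7 and C8, and there they form a ring of four atoms.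

Now the question you really came for: how high is the climb, and how does the answer depend on the level you ask? You need the convention before any number: barriers are counted from the minimum at the reactant end of the path; unless something else is named they are given in electronic energy, in the gas phase, at B3LYP-D3(BJ)/def2-SVP. The saddle point and the minima on both sides of it were optimised at that level, and every other level named below is a single point on those structures.

Start at the geometry's own level, where the calculation finds a barrier of 55.7 kcal/mol in electronic energy above the minimum at the reactant end of the path at B3LYP-D3(BJ)/def2-SVP in the gas phase. The change across the step comes out there as a -25.3 kcal/mol reaction energy in electronic energy between the minima at the two ends of the path at B3LYP-D3(BJ)/def2-SVP in the gas phase.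

What if you take away the dispersion term and leave all else alone? You then get a barrier of 56.4 kcal/mol in electronic energy above the minimum at the reactant end of the path at B3LYP/def2-SVP//B3LYP-D3(BJ)/def2-SVP in the gas phase. Set against the starting value, going from B3LYP-D3(BJ)/def2-SVP to B3LYP/def2-SVP//B3LYP-D3(BJ)/def2-SVP, in electronic energy in the gas phase, moves the barrier, counted from the minimum at the reactant end of the path, by 0.6 kcal/mol, which counts as about the same. The two ends of the path are then separated by a -26.0 kcal/mol reaction energy in electronic energy between the minima at the two ends of the path at B3LYP/def2-SVP//B3LYP-D3(BJ)/def2-SVP in the gas phase.

And the third level? Here you read a barrier of 62.0 kcal/mol in electronic energy above the minimum at the reactant end of the path at ωB97M-V/def2-TZVP//B3LYP-D3(BJ)/def2-SVP in the gas phase, alongside a -25.8 kcal/mol reaction energy in electronic energy between the minima at the two ends of the path at ωB97M-V/def2-TZVP//B3LYP-D3(BJ)/def2-SVP in the gas phase. How does that barrier stand against the one you began with? The computed shift is this: going from B3LYP-D3(BJ)/def2-SVP to ωB97M-V/def2-TZVP//B3LYP-D3(BJ)/def2-SVP, in electronic energy in the gas phase, raises the barrier, counted from the minimum at the reactant end of the path, by 6.2 kcal/mol.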